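In `C[C@@H:4]1[O:8][C:5](=O)[C@@H:2]1N>>C/[CH:4]=[CH:2]\N.O=[C:5]=[O:8]`, C2-C5 breaks and C4-O8 breaks, two bonds that share no atom. A carbon-carbon bond breaks, a carbon-oxygen bond breaks, a carbon-carbon single bond becomes a double bond and a carbon-oxygen single bond becomes a double bond: this step and the other members of its class, steps that start from one molecule, taken from two public data sets and computed anew, share this pattern of bonds. Of a structure only the changing bonds, and which of them have an atom in common, decide on membership; 9 non-hydrogen atoms is the largest member's size. The reactant, `C[C@@H:4]1[O:8][C:5](=O)[C@@H:2]1N`, is a lactone with a four-membered ring that runs from C4 through O8 and C5 to C2 and closes back on C4. C5 is the carbonyl carbon of the ester group: it carries the exocyclic oxygen, is singly bonded to the ring oxygen O8 and is joined to C2. C4 is a stereocentre bearing a methyl group and one hydrogen. C2, also a stereocentre, bears an amino group and one hydrogen. No atom of the molecule carries a formal charge. The reacting atoms C2, C4, C5 and O8 form a ring of four atoms at the saddle point. C4-C2 rises to a double bond in `C/[CH:4]=[CH:2]\N`, with the methyl group on C4 and the amino group on C2 drawn on the same side of it. C5-O8 rises to a double bond in `O=[C:5]=[O:8]`, carbon dioxide, where C5 is doubly bonded to both oxygens. On geometries from B3LYP-D3(BJ)/def2-SVP throughout: electronic energies in the gas phase, with barriers from the minimum at the reactant end of the path. This step's barrier is 34.7 kcal/mol at B3LYP-D3(BJ)/def2-SVP and 39.0 kcal/mol at ωB97M-V/def2-TZVP: it moves by +4.3 kcal/mol. Its class, 99 steps computed alike, has a median of +3.8 kcal/mol for that change, with eight of ten from +1.7 kcal/mol to +5.4 kcal/mol: this step lies inside that span. In eight of ten or more of these steps the class's median, added to the barrier at B3LYP-D3(BJ)/def2-SVP, gave the barrier at ωB97M-V/def2-TZVP to within 2.1 kcal/mol: on a next step of the class computed alike allow for that much. This step's own barriers, 34.7 kcal/mol at B3LYP-D3(BJ)/def2-SVP and 39.0 kcal/mol at ωB97M-V/def2-TZVP, differ by 4.3 kcal/mol; with the median added the sum reads 38.5 kcal/mol and misses by 0.5 kcal/mol: within the allowance. The 99 steps counted include this step.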